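What happens to this reaction when the methoxymethyl group on the alkyne partner is swapped for an oxazol-2-yl group?

That one group is the only change, so let us begin with it. The alkyne partner is `C#CCCOC` in the methoxymethyl member and `C#CCc1ncco1` in the oxazol-2-yl member. The other partner, `C=[N+]([O-])c1ccccc1`, stays as it is in both reactions. Here is the methoxymethyl reaction with its reacting atoms labelled: `c1ccc([N+:5](=[CH2:6])[O-:9])cc1.COCC[C:3]#[CH:8]>>COCC[C:3]1=[CH:8][O:9][N:5](c2ccccc2)[CH2:6]1`. And here is the oxazol-2-yl reaction, with the same labels: `c1ccc([N+:5](=[CH2:6])[O-:9])cc1.c1coc(C[C:3]#[CH:8])n1>>c1ccc([N:5]2[CH2:6][C:3](Cc3ncco3)=[CH:8][O:9]2)cc1`.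

Read the drawings atom by atom. C3 and C8 are the two alkyne carbons, and C8 carries a hydrogen. C6 is the methylene end of the other partner, N5 bears the phenyl ring and a formal positive charge, and O9 bears a formal negative charge. Two bonds form, C6-C3 and O9-C8, and a ring of five atoms closes through C3, C8, O9, N5 and C6. The C6-N5 double bond drops to a single bond, and the formal charges are gone from the drawn product.

Now place the varied group. C3 holds a methylene carbon, and that methylene carbon holds the group. The group therefore sits on no atom that gains a bond, but on a neighbour of one.

That leaves several open questions. Does a change at that distance reach the barrier? Does it reach C6-C3, the new bond at the alkyne carbon nearest the group? Does it reach O9-C8, at the other alkyne carbon? And where does each reaction end?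

Take the barrier to begin with. What follows is electronic energy at ωB97M-V/def2-TZVP on geometries from B3LYP-D3(BJ)/def2-SVP in the gas phase, with each barrier counted from the separated molecules, wherever nothing else is named. In the calculation, from the methoxymethyl member to the oxazol-2-yl member the barrier in electronic energy above the separated molecules at ωB97M-V/def2-TZVP//B3LYP-D3(BJ)/def2-SVP in the gas phase goes down by 1.6 kcal/mol, from 9.8 kcal/mol to 8.2 kcal/mol.

Next, look at the transition state of each member. By bond order is meant the Wiberg bond order in the IAO basis, at B3LYP-D3(BJ)/def2-SVP. The group stands nearest C3, so the bond to ask about now is C6-C3, and then O9-C8. For these two bonds, the two members are about the same in the C6-C3 distance, the O9-C8 distance, the share of its change in bond order that C6-C3 has made and the share of its change in bond order that O9-C8 has made, all at the transition state. As for the position along the path, the transition state is early in both members.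

What about the end of the step, the finished ring in each member? Here the reaction energy in electronic energy between the separate, relaxed molecules of the two sides at ωB97M-V/def2-TZVP//B3LYP-D3(BJ)/def2-SVP in the gas phase for the methoxymethyl member, -52.5 kcal/mol, is higher than that for the oxazol-2-yl member, -54.2 kcal/mol.

The calculation also has the barrier at the level of the geometries, and there the barrier in electronic energy above the separated molecules at B3LYP-D3(BJ)/def2-SVP in the gas phase for the oxazol-2-yl member, 2.4 kcal/mol, is lower than that for the methoxymethyl member, 3.6 kcal/mol.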